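`[H]/[N:6]=[C:8](/[C:5](O)=[N:2]/O)[NH:1]C`

Student: If I take the barrier of this rearrangement from one calculation, how much does the number move when I change the level of theory?

Begin with the bonds. N1-N2 forms and N1-C8 breaks, and these are the only bonds made or lost as the structures are drawn. The labelled reaction is `[H]/[N:6]=[C:8](/[C:5](O)=[N:2]/O)[NH:1]C>>C[NH:1][N:2](O)[C:5](O)=[C:8]=[NH:6]`. In the reactant `[H]/[N:6]=[C:8]([NH:1]C)/[C:5](O)=[N:2]/O`, N1 is the nitrogen that carries the methyl group, and it is attached to C8. C8 is doubly bonded to N6 and singly bonded to C5. C5 carries a hydroxyl group and is doubly bonded to N2, which has a hydroxyl group of its own. In the product `C[NH:1][N:2](O)[C:5](O)=[C:8]=[NH:6]`, the methylamino group has left C8 and now stands on N2. C5-N2 drops to a single bond, and C5-C8 rises to a double bond, so C8 ends up with a double bond on either side. N1, C8, C5 and N2 are joined in a row in the reactant, and at the saddle point the reacting atoms form a ring of four atoms.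

Now to your question. The saddle point and the minima on both sides of it were optimised at B3LYP-D3(BJ)/def2-SVP in the gas phase; every other level is a single point on those geometries. Before any energy appears, a word on the convention: what follows is electronic energy at B3LYP-D3(BJ)/def2-SVP in the gas phase wherever nothing else is named, with each barrier counted from the minimum at the reactant end of the path.

What is open, then? Which way does the barrier go when the dispersion correction is left out? What happens on going to each of the two levels with the triple-zeta basis set?

Take the shifts in that order. Set against B3LYP-D3(BJ)/def2-SVP, B3LYP/def2-SVP//B3LYP-D3(BJ)/def2-SVP moves the barrier, counted from the minimum at the reactant end of the path, by 0.6 kcal/mol, which counts as about the same, both in electronic energy in the gas phase. Next, set against B3LYP-D3(BJ)/def2-SVP, M06-2X/def2-TZVP//B3LYP-D3(BJ)/def2-SVP raises the barrier, counted from the minimum at the reactant end of the path, by 1.5 kcal/mol, both in electronic energy in the gas phase. Finally, set against B3LYP-D3(BJ)/def2-SVP, ωB97M-V/def2-TZVP//B3LYP-D3(BJ)/def2-SVP moves the barrier, counted from the minimum at the reactant end of the path, by 0.2 kcal/mol, which counts as about the same, both in electronic energy in the gas phase.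

With the shifts told, the barriers themselves can stand side by side: on the geometries optimised at B3LYP-D3(BJ)/def2-SVP, the saddle point's and those of the minima on both sides, the barrier in electronic energy above the minimum at the reactant end of the path in the gas phase comes to 90.2 kcal/mol at B3LYP-D3(BJ)/def2-SVP, 90.7 kcal/mol at B3LYP/def2-SVP, 91.6 kcal/mol at M06-2X/def2-TZVP and 90.4 kcal/mol at ωB97M-V/def2-TZVP.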